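Let us start with what the forecaster could see and what it could not. It saw the drawn structures, the list of bonds that change, the method and the medium. It saw no number from the calculation. On the board we have `[H]/N=[C:6](\[NH2:2])[N:8](C)[C:4](=C)C`, which goes to `C[N:8]=[C:6]=N` and `C=[C:4](C)[NH2:2]`. The amino nitrogen N2 sits on C6. C6 is bonded to N8, and N8 carries a methyl group and the propenyl carbon C4. C4-N2 forms, N8-C4 breaks and C6-N2 breaks, and no hydrogen changes its place. The reacting atoms N2, C6, N8 and C4 close a ring of four atoms at the transition state.

Now the forecast, briefly. The forecaster reasoned that a four-centre exchange of two sigma bonds gets no help from the orbitals, so the barrier should be high. It thought that the lone pair on N8 could push toward C6 as the amino group leaves, and that the alkene carbon could take up the incoming nitrogen. The forecaster concluded that these effects should keep the barrier under that of a purely hydrocarbon analogue. It assumed that giving up the delocalised reactant would cost energy, so the transition state should look like the products. Both breaking bonds were expected to be strongly stretched at that point. The forecaster argued that the carbodiimide fragment would come free readily once N8 donates into C6, so the amino bond to C6 should be the more stretched of the two.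

We turn to the geometry. For the bond from N8 to the propenyl carbon, the optimised structures show an N8-C4 distance of 1.44 Å at the reactant end of the path and an N8-C4 distance of 1.79 Å at the transition state. On this length, the forecast of 1.94 Å for N8-C4 came out 0.15 Å too long, which counts as a hit. The other breaking bond comes next on the board: we find a C6-N2 distance of 1.39 Å at the reactant end of the path and a C6-N2 distance of 1.54 Å at the transition state. The forecast of 2.02 Å for C6-N2 came out 0.48 Å too long. Setting the two side by side, C6-N2 at the transition state, 1.54 Å, is shorter than N8-C4, 1.79 Å. So the forecast that the amino bond to C6 would be the more stretched of the two does not hold. The new bond has a C4-N2 distance of 1.62 Å at the transition state, and the path ends with a C4-N2 distance of 1.41 Å at the product end of the path.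

How far has each bond come? A word on definitions: the charges are IAO charges and the bond orders are of Wiberg's kind, in the IAO basis. At the saddle point C4-N2 stands at 67% of its change in bond order at the transition state, while N8-C4 stands at 47% of its change in bond order. For the amino bond to C6, C6-N2 stands at 27% of its change in bond order. As for the sequence, along the path C6-N2 lags behind C4-N2, and along the path N8-C4 changes before C6-N2. The bond that stays, between N8 and C6, shows an N8-C6 bond order of 1.34 at the transition state. The amino nitrogen carries -0.52 e on N2 at the reactant end of the path and -0.29 e on N2 at the transition state. Over the whole ring, on average the three forming and breaking bonds stand at 47% of their change in bond order. That brings us to where the saddle point lies: the blind forecast that the transition state would be late does not hold: the transition state is central.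

What remains is the height. We fix the convention: energies are given in electronic energy at B3LYP-D3(BJ)/def2-SVP in the gas phase, unless something else is named, and a barrier is counted from the minimum at the reactant end of the path. Between the two ends the calculation gives a reaction energy of 13.8 kcal/mol in electronic energy between the minima at the two ends of the path at B3LYP-D3(BJ)/def2-SVP in the gas phase. Single points on the same structures yield a barrier in electronic energy above the minimum at the reactant end of the path at M06-2X/def2-TZVP//B3LYP-D3(BJ)/def2-SVP in the gas phase that comes to 71.1 kcal/mol. A second check has a barrier in electronic energy above the minimum at the reactant end of the path at ωB97M-V/def2-TZVP//B3LYP-D3(BJ)/def2-SVP in the gas phase that comes to 69.8 kcal/mol. With the method of the geometries itself we arrive at a barrier in electronic energy above the minimum at the reactant end of the path at B3LYP-D3(BJ)/def2-SVP in the gas phase that comes to 69.4 kcal/mol. Against that number, the blind forecast of 47.0 kcal/mol for the barrier in electronic energy above the minimum at the reactant end of the path at B3LYP-D3(BJ)/def2-SVP in the gas phase came out 22.4 kcal/mol too low.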